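`FC(F)(F)c1ccc([N:9]=[N+:7]=[N-:1])cc1.CC[C:6]#[C:4]C`

Five atoms make up the ring in which the bonds change: N9, N7 and N1 of the azide chain, and C6 and C4 of the alkyne. That ring is what I look for on any drawing of this kind, and here is the drawing: `FC(F)(F)c1ccc([N:9]=[N+:7]=[N-:1])cc1.CC[C:6]#[C:4]C>>CC[c:6]1[n:9](-c2ccc(C(F)(F)F)cc2)[n:7][n:1][c:4]1C`. As drawn, from left to right, this step is a 1,3-dipolar cycloaddition of an azide to an alkyne.

Take the azide. N9 carries the benzene ring, and that ring has a trifluoromethyl group at the position opposite. N7 is the middle nitrogen, with a formal plus charge, and N1 is the outer one, with a formal minus charge. On the alkyne, C6 carries an ethyl group and C4 carries a methyl group. In the drawn product N9 is joined to C6 and N1 is joined to C4, so the ring closes, with the aryl group still on N9, the ethyl group still on C6 and the methyl group still on C4. Two bonds form, then: N9-C6 and N1-C4. Nothing breaks as drawn. N9-N7, N7-N1 and C6-C4 all stay in the ring, each between the same two atoms, and the formal charges of the azide chain are gone from the product.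

Three things are open for anyone who wants to run this reaction. How high is the barrier? Where along the stretch in which the bonds change does the transition state lie? And do the two new bonds change together, or one after the other?

Some ground rules come ahead of any number: barriers are counted from the complex of the two partners; unless something else is named they are given in electronic energy, in the gas phase, at B3LYP-D3(BJ)/def2-SVP. Likewise, bond orders are Wiberg bond orders in the IAO basis and charges are IAO charges.

Start with the position of the top of the climb. The transition state comes at 27% of the stretch of the path in which the bonds change. At that spot the eye goes to the gap between N9 and C6 and the gap between N1 and C4, and in the calculation at 27% of the stretch of the path in which the bonds change the electronic energy at B3LYP-D3(BJ)/def2-SVP in the gas phase is 21.8 kcal/mol above the complex of the two partners, with N9-C6 at 2.31 Å (bond order 0.23), N1-C4 at 2.08 Å (0.33). Judged by how far the bond changes have come, the transition state is early.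

The height of the climb comes out as a 21.8 kcal/mol barrier in electronic energy above the complex of the two partners at B3LYP-D3(BJ)/def2-SVP in the gas phase. Beside it, the calculation has a 25.6 kcal/mol barrier in electronic energy above the complex of the two partners at ωB97M-V/def2-TZVP//B3LYP-D3(BJ)/def2-SVP in the gas phase.

That leaves the question of how the two new bonds go. Along the path the bonds change in one stage. For each new bond on its own, N1-C4 reaches half of its change at 45% of the stretch of the path in which the bonds change, and N9-C6 reaches half of its change at 57% of that stretch.

Now go past the top and look at the same two gaps once more, along with the energy. At 97% of the stretch of the path in which the bonds change the electronic energy at B3LYP-D3(BJ)/def2-SVP in the gas phase is 38.5 kcal/mol below the complex of the two partners, with N9-C6 at 1.48 Å (bond order 1.13), N1-C4 at 1.38 Å (1.26). At 97% of that stretch the path is not yet at its end: the energy there lies 22.0 kcal/mol above the minimum at the product end of the path. The whole step carries a reaction energy in electronic energy between the minima at the two ends of the path at B3LYP-D3(BJ)/def2-SVP in the gas phase that comes to -60.5 kcal/mol.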